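Seeing the two structures side by side, the forecaster thought of a ring-building addition in a single step. The starting materials are `C/[N+:1]([CH2-:8])=[CH:2]/C#N` and `FC(F)(F)C(F)(F)[CH:9]=[CH2:7]`, and the product is `C[N:1]1[CH2:8][CH2:7][C@@H:9](C(F)(F)C(F)(F)F)[C@H:2]1C#N`. In the calculation's naming, partner A is `[CH2-:8]/[N+:1](C)=[CH:2]\C#N`, which bears N1, C2 and C8, and partner B is `[CH2:7]=[CH:9]C(F)(F)C(F)(F)F`, which bears C7 and C9. Partner A has a positively charged nitrogen N1 in the middle, a carbon C2 with a cyano group on one side and an anionic methylene carbon C8 on the other. Partner B is a terminal alkene with the pentafluoroethyl group on C9 and a plain methylene end at C7. As drawn, C2-C9 forms and C8-C7 forms, and the outcome is a saturated five-membered ring with one nitrogen in it.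

The forecaster reasoned that the cyano group would push the reactive weight of the three-atom unit toward its unsubstituted end. It reasoned that the fluorinated group would pull density out of the alkene and leave the terminal carbon as the place to be attacked. From the structures one would therefore expect unequal forming bonds at the top of the climb. The contact between the two unsubstituted carbons should be the tighter one, and the contact at the two substituted carbons should be the more stretched one. The forecaster assumed that both lengths would be ordinary for this kind of ring closure.

On the energy, the forecaster argued that additions of this sort should have an easy intrinsic climb. It reasoned that counting in free energy from two separate molecules would add a penalty for bringing them into one assembly. The guessed barrier combined these two contributions. The forecaster thought that the charged partner would be very reactive and that the step would release a great deal of energy. It concluded that the transition state should lie early along the path.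

Now to the optimised saddle point, which has the exo shape. The geometry comes before anything else. At the substituted carbons the saddle point has C2-C9 at 2.60 Å at the transition state, and the same pair ends as C2-C9 at 1.57 Å at the product end of the path. On this distance, the blind forecast of 2.45 Å for C2-C9 at the transition state came out 0.15 Å too short, which counts as a hit. At the two methylene carbons the structure shows C8-C7 at 2.33 Å, and the finished ring has C8-C7 at 1.56 Å at the product end of the path. The blind forecast of 2.20 Å for C8-C7 at the transition state came out 0.13 Å too short, which counts as a hit.

Lengths alone say nothing about how much bonding is in place, and for that a definition is needed: by bond order is meant the Wiberg bond order in the IAO basis, by charge the IAO charge, at B3LYP-D3(BJ)/def2-SVP. The two new contacts carry a C2-C9 bond order of 0.20 at the transition state and a C8-C7 bond order of 0.30. The old alkene bond shows a C9-C7 bond order of 1.64, and on the other partner there is a C8-N1 bond order of 1.37. Counted against the whole change, the two forming bonds have made 26% of their change in bond order on average. As to where the saddle point sits on the path, the blind forecast that the transition state would be early holds: the transition state is early.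

Electrons move between the molecules as well: partner A has given up 0.14 e of charge at the transition state. The frontier orbitals give a gap of 4.2 eV from the HOMO of partner A to the LUMO of partner B at B3LYP-D3(BJ)/def2-SVP, while the opposite pairing gives a gap of 7.0 eV from the HOMO of partner B to the LUMO of partner A at B3LYP-D3(BJ)/def2-SVP.

What remains is the energy, and a convention has to be fixed for it: energies are given in free energy (low modes after Grimme, 1 M) at ωB97M-V/def2-TZVP//B3LYP-D3(BJ)/def2-SVP in the gas phase, unless something else is named, and a barrier is counted from the separated molecules. A chemist planning this ring closure wants to know what the product side looks like, and the computed answer is a reaction energy of -45.6 kcal/mol in free energy (low modes after Grimme, 1 M) between the separate, relaxed molecules of the two sides at ωB97M-V/def2-TZVP//B3LYP-D3(BJ)/def2-SVP in the gas phase. Bending the two molecules into their shapes at the saddle point has a price. It is an electronic distortion energy of partner A of 7.7 kcal/mol at B3LYP-D3(BJ)/def2-SVP in the gas phase. For the alkene it is an electronic distortion energy of partner B of 5.1 kcal/mol at B3LYP-D3(BJ)/def2-SVP in the gas phase. Against these stands an electronic interaction energy of -15.5 kcal/mol between the two distorted partners at the transition state at B3LYP-D3(BJ)/def2-SVP in the gas phase. A polar surrounding was tried too: going from the gas phase to the SMD (solvation model based on density) continuum model of acetonitrile at B3LYP-D3(BJ)/def2-SVP, in electronic energy, moves the barrier, counted from the separated molecules, by 0.3 kcal/mol, which counts as about the same. The climb itself comes out as a 15.4 kcal/mol barrier in free energy (low modes after Grimme, 1 M) above the separated molecules at ωB97M-V/def2-TZVP//B3LYP-D3(BJ)/def2-SVP in the gas phase. For this height, the blind forecast of 15.0 kcal/mol for the barrier in free energy (low modes after Grimme, 1 M) above the separated molecules at ωB97M-V/def2-TZVP//B3LYP-D3(BJ)/def2-SVP in the gas phase came out 0.4 kcal/mol too low, which counts as a hit.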